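Which bonds have to be made and broken in `COC(=O)[N-:9][N+:6](C)=[CH2:7].Br[C:3]#[CH:8]>>COC(=O)[N:9]1[N:6](C)[CH2:7][CH:8]=[C:3]1Br`? As drawn, from left to right, this step is a 1,3-dipolar cycloaddition of an azomethine imine to an alkyne. Take the left-hand molecule, `[CH2:7]=[N+:6](C)[N-:9]C(=O)OC`. What sits at N9? A negative formal charge and a methoxycarbonyl group, attached through its carbonyl carbon. N9 is joined to N6, which carries a positive formal charge and a methyl group. N6 is joined by a double bond to C7, a methylene carbon with two hydrogens. You therefore have a chain of three atoms, N9, N6 and C7, and its two ends are the atoms that react. Now look at the right-hand molecule, `[CH:8]#[C:3]Br`. It has two carbons joined by a triple bond: C3 bears the bromine and C8 bears the hydrogen. Which atom meets which? C7 meets C8, the hydrogen-bearing carbon, and N9 meets C3, the bromine-bearing carbon. That gives you the two new bonds: C7-C8 forms and N9-C3 forms. What about the bonds already there? C7-N6 drops to a single bond, and C8-C3 drops to a double bond. Both remain in the product, and the drawn reaction has no bond that breaks outright. What do you get? A five-membered ring of N9, N6, C7, C8 and C3, with both formal charges gone. The bromine now stands on a ring double bond at C3, and C8 keeps its hydrogen at the other end of that double bond. In this class two molecules meet at the saddle point; level, geometries and harmonic frequencies: B3LYP-D3(BJ)/def2-SVP, gas phase; both barriers count from the separated molecules. The energy that vibrations keep at absolute zero, the zero-point energy, differs between starting point and saddle point: that difference is added. 5.1 kcal/mol in electronic energy, 5.7 kcal/mol with zero-point energy: a correction of +0.6 kcal/mol. Four in five of 54 counted reactions of the class show a correction from +0.7 kcal/mol to +1.2 kcal/mol, median +1.0 kcal/mol. For a further reaction of the class: its electronic barrier plus 1.0 kcal/mol, margin 0.3 kcal/mol: enough in at least four of five counted reactions. For this reaction the sum is 6.1 kcal/mol, the computed barrier 5.7 kcal/mol: a gap of 0.4 kcal/mol, outside the margin.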